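`[F:3][C:6][F:1].COc1ccccc1C(C)(C)[C:7]#[CH:5]>>COc1ccccc1C(C)(C)[C:7]1=[CH:5][C:6]1([F:3])[F:1]`

`[F:3][C:6][F:1].CC(C)(c1cccc(F)c1)[C:7]#[CH:5]>>CC(C)(c1cccc(F)c1)[C:7]1=[CH:5][C:6]1([F:3])[F:1]`

Read from left to right, both reactions drawn here are of one class: each is an addition of a singlet carbene to an alkyne (a cyclopropene forms).

Same in both reactions: the carbene and the alkyne end it adds to. The carbene is difluorocarbene, carbon C6 with two bonds, to F1 and F3. The partner in each case is a terminal alkyne: C5 carries a hydrogen, and C7, triple-bonded to C5, is attached to a quaternary carbon bearing two methyl groups and a substituted phenyl ring. Two bonds form, C6-C5 and C6-C7, and no bond breaks as drawn. C5-C7 is drawn triple on the left and double on the right. Both fluorines stay on C6, and the quaternary carbon stays on C7.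

The one change lies on the phenyl ring. In the 2-methoxyphenyl member, a methoxy group stands on the ring carbon next to the one bonded to the quaternary carbon. In the 3-fluorophenyl member, a fluorine atom stands one ring position on from there, meta to that same attachment point. In both members the varied group is on no atom that gains a bond and on no neighbour of one: the quaternary carbon and ring carbons lie between it and C7.

Each product is a cyclopropene, a three-membered ring with one double bond. Its ring atoms are C5, C6 and C7: C6 carries the two fluorines, C5 its hydrogen, and C7 the quaternary carbon with that member's phenyl ring.

No structure is optimised anew for the other kind of energy: geometries and harmonic frequencies are those of B3LYP-D3(BJ)/def2-SVP; at 1.0 kcal/mol or less a gap counts as too close to call; the two barriers have the same kind of zero: the separated molecules; the level B3LYP-D3(BJ)/def2-SVP and the gas phase apply to every barrier here; 298.15 K and 1 atm, ideal gas, are the conditions of the free energies; from two separated molecules a barrier in free energy also counts the free motion that is lost when the two move as one at the saddle point, which the electronic energy leaves out.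

For the 2-methoxyphenyl member the barrier in electronic energy is 4.0 kcal/mol, for the 3-fluorophenyl member it is 5.7 kcal/mol; the gap is 1.7 kcal/mol, and the lower barrier is the 2-methoxyphenyl member's.

The 2-methoxyphenyl member comes to a barrier of 16.0 kcal/mol in free energy, the 3-fluorophenyl member to one of 17.5 kcal/mol; between the two lies a gap of 1.5 kcal/mol, the 2-methoxyphenyl member being the lower.

Between electronic energy and free energy the two barriers move by +12.0 kcal/mol (the 2-methoxyphenyl member) and +11.8 kcal/mol (the 3-fluorophenyl member); with its sign, as the 3-fluorophenyl member's barrier less the 2-methoxyphenyl member's, the gap reads +1.7 kcal/mol and then +1.5 kcal/mol: a move of 0.2 kcal/mol.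

Over 79 counted pairs, made of 36 reactions of this class, 11.8 kcal/mol is the median size of a barrier's move and 0.2 kcal/mol that of a gap's; eight of ten gaps move by 0.5 kcal/mol or less; where the gap is called in electronic energy, in 33 pairs, the order holds in free energy in 30, turns in none and is too close to call in 3; this pair is one of those counted.

Should a further pair of this class come up, the gap in electronic energy stands for the gap in free energy, give or take 0.5 kcal/mol in eight cases of ten; a barrier by itself moves by 11.8 kcal/mol in the median, at least twice as far as a gap (0.2 kcal/mol); how true the harmonic treatment is lies outside these numbers.

Here the gap moves by 0.2 kcal/mol, which is within the allowance of 0.5 kcal/mol; the 2-methoxyphenyl member has the lower barrier in electronic energy and in free energy alike: the order holds.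

How often such an estimate holds was counted on some computed cases of the class; for further cases it may hold less often.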